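Both reactions start from the same dipole, `C#[N+][NH-]`, and the two alkynes differ in a single group. In the drawn reaction `[CH:4]#[N+:3][NH-:1].Fc1c(F)c(F)c([C:8]#[CH:5])c(F)c1F>>Fc1c(F)c(F)c(-[c:8]2[cH:4][n:3][nH:1][cH:5]2)c(F)c1F`, the alkyne carbon C8 bears a pentafluorophenyl ring and the terminal carbon C5 bears hydrogen. The partner in the second member, `[CH:5]#[C:8]c1ccoc1`, has a 3-furyl ring on C8 and keeps the hydrogen on C5. The varied group stands directly on an atom that gains a bond: C4-C8 forms at C8, and N1-C5 forms at the other alkyne carbon. Each drawn product holds a new five-membered ring, built from C4, N3, N1, C5 and C8, with the varied group on C8.

The forecaster pictured the dipole donating from a high filled orbital into the empty orbital of the alkyne. A group lowering that empty orbital should then reduce the barrier. The pentafluorophenyl ring should do this by pulling density out of the triple bond through its five fluorines, while the 3-furyl ring should push density in and weaken the interaction. The forecaster judged that pairing the dipole carbon with the aryl-bearing C8 would be somewhat mismatched for the pentafluorophenyl case, but it reasoned that the lowered acceptor level should outweigh the mismatch. The forecaster expected the pentafluorophenyl member to have the lower barrier and put a figure on the gap.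

Unless the sentence names something else, read every energy as electronic energy at ωB97M-V/def2-TZVP on geometries from B3LYP-D3(BJ)/def2-SVP in the gas phase and every barrier as measured from the separated molecules. The blind forecast that the pentafluorophenyl member would have the lower barrier holds: the barrier in electronic energy above the separated molecules at ωB97M-V/def2-TZVP//B3LYP-D3(BJ)/def2-SVP in the gas phase for the pentafluorophenyl member, 8.0 kcal/mol, is lower than that for the 3-furyl member, 10.7 kcal/mol. As for the margin, the blind forecast of 1.5 kcal/mol for the gap by which the pentafluorophenyl member would lie below the other, both barriers taken in electronic energy above the separated molecules at ωB97M-V/def2-TZVP//B3LYP-D3(BJ)/def2-SVP in the gas phase, came out 1.2 kcal/mol too small, which counts as a hit. Set side by side in the calculation, the barrier in electronic energy above the separated molecules at ωB97M-V/def2-TZVP//B3LYP-D3(BJ)/def2-SVP in the gas phase of the 3-furyl member lies 2.7 kcal/mol above that of the pentafluorophenyl member. Beside these values stands a second comparison: the barrier in electronic energy above the separated molecules at B3LYP-D3(BJ)/def2-SVP in the gas phase for the 3-furyl member, 8.1 kcal/mol, is higher than that for the pentafluorophenyl member, 5.2 kcal/mol. The step ends at the ring products, and the reaction energy in electronic energy between the separate, relaxed molecules of the two sides at ωB97M-V/def2-TZVP//B3LYP-D3(BJ)/def2-SVP in the gas phase for the pentafluorophenyl member, -113.3 kcal/mol, is lower than that for the 3-furyl member, -109.9 kcal/mol.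

What the transition states look like is the next matter. By bond order is meant the Wiberg bond order in the IAO basis, by charge the IAO charge, at B3LYP-D3(BJ)/def2-SVP. In each member the reacting atoms form a ring of five atoms. The varied group sits on one end of C4-C8, and N1-C5 is the bond to ask about beside it. How far has each come? At the transition state of the pentafluorophenyl member, N1-C5 and C4-C8 are about equally far along, and at the transition state of the 3-furyl member, N1-C5 and C4-C8 are about equally far along. The transition state is early in both members. The two members are about the same in the share of its change in bond order that C4-C8 has made, the share of its change in bond order that N1-C5 has made, the charge on C4, the charge on N1 and the charge on C8, all at the transition state. Of the reacting atoms, C5 remains, the alkyne carbon that carries hydrogen. At that carbon, the charge on C5 at the transition state of the pentafluorophenyl member, -0.17 e, is more positive than that at the transition state of the 3-furyl member, -0.21 e. Does the charge on C5 go along with the barrier in this pair? In this pair the lower barrier in electronic energy above the separated molecules at ωB97M-V/def2-TZVP//B3LYP-D3(BJ)/def2-SVP in the gas phase goes with the less negative charge on C5 at the transition state.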